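The forecaster saw the drawn structures, the bonds that change, the level and the medium; it saw no number of the calculation. The step as drawn is `C[C:6]1=[CH:8][C:5](=O)[C@H:2]1c1cccnc1>>C/[C:6]([CH:8]=[C:5]=O)=[CH:2]\c1cccnc1`. As drawn, from left to right, this step is an electrocyclic ring opening of a cyclobutenone to a vinylketene. Reading the labels, the reactant holds a four-membered ring of C2, C5, C6 and C8. C5 is the carbonyl carbon, C6 bears a methyl group, C2 bears a pyridyl group and one hydrogen, and C8 bears one hydrogen. The ring's double bond joins C6 and C8. One bond is lost: C5-C2 breaks, so the ring opens into a chain. C5-C8 rises to a double bond, C6-C2 rises to a double bond, and C8-C6 drops to a single bond. C5 then carries double bonds to both C8 and its oxygen.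

From these structures the forecaster reasoned that the pyridyl group on C2 would help through conjugation with the character developing at C2. It expected the barrier to fall somewhat below that of the bare cyclobutenone. The forecaster pictured the breaking C5-C2 bond at the transition state as stretched beyond a normal single bond, with the ring not yet severed. It expected the pi system to be partway through its reorganisation at that point. The forecaster judged that the step as a whole should be close to thermoneutral. It concluded that the transition state should sit centrally between reactant and product.

The calculation locates a saddle point with a single imaginary frequency of 527i cm-1, and the path runs in one stage. How high is that saddle point? The level is ωB97M-V/def2-TZVP//B3LYP-D3(BJ)/def2-SVP in the gas phase and the energies are given in electronic energy, unless something else is named; a barrier is counted from the minimum at the reactant end of the path. The climb out of the four-membered ring comes out as a barrier of 24.9 kcal/mol in electronic energy above the minimum at the reactant end of the path at ωB97M-V/def2-TZVP//B3LYP-D3(BJ)/def2-SVP in the gas phase. The blind forecast of 27.0 kcal/mol for the barrier in electronic energy above the minimum at the reactant end of the path at ωB97M-V/def2-TZVP//B3LYP-D3(BJ)/def2-SVP in the gas phase was 2.1 kcal/mol too high. The step as a whole carries a reaction energy in electronic energy between the minima at the two ends of the path at ωB97M-V/def2-TZVP//B3LYP-D3(BJ)/def2-SVP in the gas phase that comes to 1.0 kcal/mol.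

Attention now turns to the breaking bond. The optimised reactant has a C5-C2 distance of 1.59 Å at the reactant end of the path, and the optimised saddle point has a C5-C2 distance of 2.11 Å at the transition state. For this distance, the forecast of 2.10 Å for C5-C2 was 0.01 Å too short, which counts as a hit.

The bond orders are of Wiberg's kind, in the IAO basis and the charges are IAO charges, at B3LYP-D3(BJ)/def2-SVP. The carbonyl carbon shows a charge of 0.38 e on C5 at the reactant end of the path and a charge of 0.40 e on C5 at the transition state. Its partner in the breaking bond shows a charge of -0.17 e on C2 at the reactant end of the path and a charge of -0.24 e on C2 at the transition state.

How far has each bond come at the saddle point? The breaking bond appears as C5-C2 with a bond order of 0.40. Around the rest of the chain of atoms the structure has C5-C8 with a bond order of 1.32, C6-C2 with a bond order of 1.24 and C8-C6 with a bond order of 1.43. C5-C2 has made 57% of its change in bond order. The blind forecast that the transition state would be central holds: the saddle point is central.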